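Start with what the forecaster had on the desk, and with what it lacked. It saw the two structures, the bonds that change, the level and the medium, and it saw no number of the calculation. You are in the same seat now. Here is the step: `CC[S:4][O:6][CH2:5][C:1]#[C:7]C[Si](C)(C)C>>CC[S@:4](=[O:6])[C:7](C[Si](C)(C)C)=[C:1]=[CH2:5]`. As drawn, from left to right, this step is a [2,3]-sigmatropic rearrangement of a propargylic sulfenate to an allenyl sulfoxide.

Read the left side with me. An ethyl group sits on sulfur S4, S4 is bonded to oxygen O6, O6 to the methylene carbon C5, and C5 to the alkyne carbon C1. C1 is triple-bonded to C7, and C7 carries the trimethylsilylmethyl group. Now the right side. S4 keeps its ethyl group and its oxygen, and it is bonded to C7 as well. C7, C1 and C5 make up the allene, with C5 as its methylene end. Which bonds must change? C7-S4 forms and C5-O6 breaks, and the reacting atoms S4, O6, C5, C1 and C7 form a ring of five at the transition state.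

What would you make of that with no computer at hand? The forecaster pictured a cyclic shift. It pictured the sulfur lone pair reaching across to C7 as C5-O6 loosened. The forecaster argued that a sulfoxide with its strong sulfur-oxygen bond should be more stable than a sulfenate, even with an allene to pay for in place of an alkyne. A step with that driving force should reach its transition state nearer the reactant than the product, and the forecaster concluded that the saddle point would be early. C5-O6 should then be only moderately stretched at that point, and C7-S4 should still be long. The forecaster expected the rearrangement to run readily, with a barrier to match.

Now to the calculation, and to one convention before any energy: unless something else is named, an energy here is an electronic energy with zero-point energy at ωB97M-V/def2-TZVP on geometries from B3LYP-D3(BJ)/def2-SVP in the gas phase and a barrier is counted from the reactant at its lowest located minimum. How high is the climb, then? The calculation gives a barrier of 23.7 kcal/mol in electronic energy with zero-point energy above the reactant at its lowest located minimum at ωB97M-V/def2-TZVP//B3LYP-D3(BJ)/def2-SVP in the gas phase. The blind forecast of 19.0 kcal/mol for the barrier in electronic energy with zero-point energy above the reactant at its lowest located minimum at ωB97M-V/def2-TZVP//B3LYP-D3(BJ)/def2-SVP in the gas phase was 4.7 kcal/mol too low. For the whole step you have a -2.6 kcal/mol reaction energy in electronic energy with zero-point energy between the reactant and the product, each at its lowest located minimum at ωB97M-V/def2-TZVP//B3LYP-D3(BJ)/def2-SVP in the gas phase.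

What kind of point stands at the top of the climb? The optimised structure has a single imaginary frequency of 292i cm-1, and the path has a single stage. Look at the bond that breaks: you have C5-O6 measuring 1.43 Å at the reactant end of the path and C5-O6 measuring 2.01 Å at the transition state. The forecast of 2.05 Å for C5-O6 was 0.04 Å too long, which counts as a hit. On the new bond you have C7-S4 measuring 2.34 Å and C7-S4 measuring 1.85 Å at the product end of the path. The blind forecast of 2.45 Å for C7-S4 at the transition state was 0.11 Å too long, which counts as a hit.

A second convention: bond orders are Wiberg bond orders in the IAO basis and charges are IAO charges, at B3LYP-D3(BJ)/def2-SVP. Where does the charge stand on sulfur and oxygen? Compare a charge of 0.31 e on S4 at the reactant end of the path with a charge of 0.67 e on S4 at the transition state. Then set a charge of -0.50 e on O6 at the reactant end of the path beside a charge of -0.68 e on O6 at the transition state.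

How far have the bonds come? The two bonds that you read off the drawing show a C7-S4 bond order of 0.37 and a C5-O6 bond order of 0.39. The other bonds of the ring carry a C1-C5 bond order of 1.48, an O6-S4 bond order of 1.15 and a C7-C1 bond order of 2.28. C7-S4 has covered 46% of the way to its product bond order, and C5-O6 has covered 59% of the way to its product bond order. On average the two forming and breaking bonds stand at 52% of their change in bond order. The blind forecast that the transition state would be early does not hold: the saddle point is central.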